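`[CH2:6]=[N+:1]=[N-:3].CO/[CH:7]=[CH:4]/[N+](=O)[O-]>>CO[C@@H:7]1[N:3]=[N:1][CH2:6][C@H:4]1[N+](=O)[O-]`

`[CH2:6]=[N+:1]=[N-:3].CC/[CH:7]=[CH:4]/[N+](=O)[O-]>>CC[C@H:7]1[N:3]=[N:1][CH2:6][C@@H:4]1[N+](=O)[O-]`

As drawn, from left to right, either reaction is a 1,3-dipolar cycloaddition of a diazo compound to an alkene.

What stays the same in both: the diazo partner is diazomethane, with the methylene carbon C6 bonded to the central nitrogen N1, which carries a formal plus charge, and N1 bonded to the terminal nitrogen N3, which carries a formal minus charge. The alkene partner keeps its frame as well: C4 holds the nitro group and is double-bonded to C7. Two new bonds close the ring in both members: C6-C4 forms, and N3-C7 forms. No bond breaks outright as drawn. C4-C7 drops to a single bond, and C6-N1 drops to a single bond. The one group that changes is the substituent on C7: the methoxy member has a methoxy group there, attached through oxygen, and the ethyl member has an ethyl group, attached through its methylene carbon. The changed group therefore sits directly on an atom that gains a bond, and C7 is itself bonded to C4, the atom that gains the other new bond. Each member gives a five-membered ring, running C7, N3, N1, C6, C4, with a nitrogen-nitrogen double bond in it, the nitro group on C4 and the changed group on C7.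

A gap is called only where it is larger than 1.0 kcal/mol; the barriers are given in electronic energy, all of them at B3LYP-D3(BJ)/def2-SVP; the geometries come from the gas phase for both media; a barrier means, for both members, the height above the separated molecules.

In the gas phase one finds a barrier of 13.7 kcal/mol for the methoxy member and of 9.6 kcal/mol for the ethyl member: the two lie 4.1 kcal/mol apart, and the ethyl member has the lower barrier.

In a conductor-like polarizable continuum model of toluene the barrier is 14.5 kcal/mol for the methoxy member and 9.9 kcal/mol for the ethyl member; the ethyl member's is the lower by 4.6 kcal/mol.

The change from the gas phase to the conductor-like model of toluene moves the methoxy member's barrier by +0.8 kcal/mol and the ethyl member's by +0.3 kcal/mol; taken as the ethyl member's barrier less the methoxy member's, the gap is -4.1 kcal/mol in the gas phase and -4.6 kcal/mol in the conductor-like model of toluene, a move of 0.5 kcal/mol.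

Across 121 counted pairs of 138 reactions in this class, the median size of a barrier's move is 0.5 kcal/mol, that of a gap's move 0.3 kcal/mol; 0.6 kcal/mol or less is the move of eight gaps in ten; where the gap is called in the gas phase, in 101 pairs, the order holds in the conductor-like model of toluene in 100, turns in none and is too close to call in 1; this pair is one of those counted.

With a further pair of the class in view, the gap in the conductor-like model of toluene is estimated as the gap in the gas phase, plus or minus 0.6 kcal/mol in eight cases of ten; the barriers themselves move somewhat further: 0.5 kcal/mol in the median against 0.3 kcal/mol, less than twice as far; these numbers are on the change of medium alone, not on how true the continuum model is.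

For this pair the gap's move is 0.5 kcal/mol: within the 0.6 kcal/mol that covers eight cases of ten; the ethyl member has the lower barrier in the gas phase and in the conductor-like model of toluene alike: the order holds.

How often such an estimate holds was counted on some computed cases of the class; for further cases it may hold less often.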